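On seeing `N1C(=O)/C(c2cc(C)[cH:1][cH:4][c:5]12)=N\N=C\c1[nH]ccc1.[CH3:8]>>N(/N=C/c1[nH]ccc1)=C1\C2[C:5](NC1=O)[C@@H:4]([CH3:8])[CH:1]=C(C=2)C`, the forecaster thought of a methyl radical attacking a neutral ring carbon. The step is an addition of a small carbon radical to a carbon of a six-membered aromatic ring. In the substrate, C4 is a ring carbon carrying one hydrogen and bonded to C1 and C5, and C5 carries the nitrogen of the five-membered ring. The one bond that forms is C4-C8, and no bond breaks. In the product, C4 bears the new methyl group, and C4-C5 and C1-C4 each drop to a single bond.

The forecaster reasoned that the ring would give up its aromatic character on becoming a cyclohexadienyl-type radical. The forecaster argued that one forming bond and no breaking bond should mean an early transition state. The forecaster judged that hindrance at C4 should be minimal, with only a small nitrogen group on the neighbouring C5. The methyl radical was thought to be nearly neutral in polarity, so polar effects should be small. The forecaster assumed that the spread of the unpaired electron over the ring would offer some help, and that the nitrogen on C5 should add a little more. The large side chain was expected to help less than its size might suggest. The forecaster concluded that the barrier should be close to that of methyl adding to plain benzene, or slightly lower. The forecaster pictured the forming C4-C8 bond as long at the transition state, with C4 only slightly pyramidalized.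

For the energies of the step, barriers count from the isolated molecules, in gas-phase electronic energy. The origin of energies and coordinates is the neural network potential OrbMol v2. On the height of the step, the computation returns a barrier that comes to 9.0 kcal/mol. The blind forecast of 7.0 kcal/mol for the barrier turned out 2.0 kcal/mol too low. The overall balance of the step is a -18.8 kcal/mol reaction energy between the isolated, relaxed molecules of the two sides. The path was followed from one initial conformer.

The geometry comes next. The two ring bonds at C4 show a C4-C5 distance of 1.38 Å at the reactant end and a C1-C4 distance of 1.39 Å at the start of the path. Beside these stand a C4-C5 distance of 1.40 Å in the transition structure and a C1-C4 distance of 1.42 Å in the transition structure. The same two bonds give a C4-C5 length of 1.48 Å at the product end and a C1-C4 distance of 1.51 Å at the product end of the path. The new bond has a C4-C8 distance of 1.54 Å at the product end of the path. For this same bond, the optimised structure of the saddle point has C4-C8 at 2.21 Å at the saddle point. The guess of 2.31 Å for C4-C8 turned out 0.10 Å too long. The potential imitates ωB97M-V with def2-TZVPD. To agree with DFT on like steps, the energy of the separated reactants was raised by four tenths of a kcal/mol.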